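`C[CH:5]([NH2:3])[N:13](C(N)=O)[NH2:7]>>[H]/[N:7]=[N+:13](\C(N)=O)[CH-:5]C.[NH3:3]` is one reaction as drawn, and `C[C:10](=O)[CH:8](C)[C:6](=O)[NH2:12]>>C[CH:8]=[C:6]=O.C[C:10](=O)[NH2:12]` is another. Which of the two has the higher barrier, the loss of ammonia from the aminoethyl semicarbazide or the split of the keto amide into methylketene and acetamide, and how does the gap between them in electronic energy compare with the gap in free energy?

Nothing here is taken on trust; each atom is checked against the drawing. Start with the first reaction. The reactant `C[CH:5]([NH2:3])[N:13](C(N)=O)[NH2:7]` is an open chain with three carbons, four nitrogens and one oxygen. C5 bears a methyl group, one hydrogen, the amino nitrogen N3 and the nitrogen N13. N13 has three heavy neighbours, namely C5, the carbonyl carbon of a carbamoyl group and the amino nitrogen N7. N7 carries two hydrogens, and H7 is one of them. Counting every bond to hydrogen gives three in the methyl group, one on C5, two on N3, two on N7 and two on the carbamoyl nitrogen, ten in all. Two bonds break and one forms. N7-H7 breaks, N3-H7 forms, and C5-N3 breaks. H7 travels from one nitrogen to another, and N3 departs with it and with its own two hydrogens as ammonia, `[NH3:3]`. What remains is `[H]/[N:7]=[N+:13](\C(N)=O)[CH-:5]C`. In that drawing N7 keeps a single hydrogen and is joined to N13 by a double bond, N13 bears a positive formal charge and C5 a negative one, and the methyl and carbamoyl groups are where they were. The carbamoyl group is a bystander: none of its atoms is labelled.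

Now the second reaction. Its reactant `C[C:10](=O)[CH:8](C)[C:6](=O)[NH2:12]` is also an open chain, with five carbons, two oxygens and one nitrogen. C8 bears a methyl group, one hydrogen, the ketone carbon C10 and the amide carbon C6. C10 belongs to an acetyl group, with a methyl group and a carbonyl oxygen of its own. C6 holds a carbonyl oxygen and the amino nitrogen N12. Counting every bond to hydrogen gives three in each of the two methyl groups, one on C8 and two on N12, nine in all. C10-N12 forms, C8-C10 breaks, and C6-N12 breaks. C8-C6 rises to a double bond. The amino group of N12 changes its carbonyl partner from C6 to C10 with both its hydrogens attached, and the reacting atoms C8, C10, N12 and C6 form a ring of four at the saddle point. The products are methylketene `C[CH:8]=[C:6]=O`, where C6 is doubly bonded both to C8 and to its oxygen, and acetamide `C[C:10](=O)[NH2:12]`, where C10 keeps its methyl group and oxygen and has N12 in place of C8.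

The two are alike in some things. Each reactant is an acyclic molecule with a primary amide end and a methyl-bearing carbon in the middle of the events, and each drawing ends with a small nitrogen-containing molecule set free. They are unalike in much. The semicarbazide's amide end stays intact, whereas the keto amide's is cut at its carbon-nitrogen bond. What moves is a hydrogen atom in one case and a whole amino group in the other. The product that stays behind in the first reaction is drawn with formal charges and a nitrogen-nitrogen double bond; both products of the second reaction are drawn neutral, one of them with a cumulated pair of double bonds. Read off the lists of changing bonds, one or more of the bonds that form or break in the first reaction end at a hydrogen atom, in the second reaction none does; both start from one molecule and end as more than one.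

Each barrier is counted from the minimum at the reactant end of the path; all stand at ωB97M-V/def2-TZVP on geometries from B3LYP-D3(BJ)/def2-SVP in the gas phase. Zero-point and thermal terms come from a frequency calculation at B3LYP-D3(BJ)/def2-SVP, at 298.15 K. For the first reaction, in kcal/mol: 60.8 in electronic energy, 56.9 with zero-point energy, 56.7 as an enthalpy, 57.3 as a free energy (harmonic, 1 atm), 57.2 as a free energy (low modes after Grimme, 1 M). From electronic energy to free energy, the second reaction's barrier in kcal/mol reads 63.8 (electronic energy), 62.3 (zero-point energy added), 61.8 (enthalpy), 63.5 (free energy, harmonic, 1 atm), 62.9 (free energy, low modes after Grimme, 1 M). From 1 atm to 1 M neither free-energy barrier moves: in each reaction one species becomes one saddle point. What is left of the last step once the standard state is set aside, -0.1 in the first reaction and -0.6 kcal/mol in the second, is the low modes' treatment after Grimme.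

For the ammonia loss and the amino-group shift set side by side, in electronic energy the second reaction's barrier is the higher by 3.0 kcal/mol, in free energy (low modes after Grimme, 1 M) by 5.7 kcal/mol: the gap has grown by 2.7 kcal/mol. Between the ammonia loss and the ketene formation the calculation finds that zero-point energy shifts the first reaction's barrier by -3.9 and the second reaction's by -1.5 kcal/mol; 2.4 kcal/mol lies between the two steps, and the lower one is the first reaction's. Beside the hydrogen counts read off the drawings, above 2,500 cm-1 the first reaction has ten modes in the reactant and nine at the saddle point, the second nine and nine; in both the first count equals the number of bonds to hydrogen atoms. With N7-H7 among the bonds that break in the ammonia loss, the modes above 2,500 cm-1 move the first reaction's barrier by -4.6 and the second's by -0.3 kcal/mol: the first reaction's part is the lower by 4.3 kcal/mol; all other modes together move the first's by +0.7 and the second's by -1.2 kcal/mol. Among pairs of one reaction that moves a hydrogen and one that leaves every hydrogen where it is, the zero-point step is the lower where a hydrogen is among the atoms whose bonds form or break, as in 78 of 100 pairs of this kind. The modes above 2,500 cm-1 are the stretches of the bonds to hydrogen; in the first reaction the hydrogen whose bond breaks has no such stretch at the saddle point, and that stretch's zero-point energy comes off the barrier. A sceptic then sets the ammonia loss beside its relatives: among the 276 reactions from one molecule, where a hydrogen goes from nitrogen to nitrogen, the zero-point step has a median of -3.5 and its first and last tenth at -4.4 and -2.5 kcal/mol: the first reaction's, -3.9 kcal/mol, lies between these two tenths. The ketene formation gets the same treatment: -1.5 kcal/mol is the second reaction's zero-point step; the 2,894 reactions from one molecule with no hydrogen among the atoms whose bonds form or break, whose changing bonds close a ring of four, have a median of -1.9, with the first tenth at -3.3 and the last at -0.8 kcal/mol: it lies between the two tenths.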